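The reaction under discussion is drawn as `O(C)c1c2C(=O)C=CC(c2c(cc1[C@@H](CC=C(C)C)OC(=O)/[CH:9]=[CH:7]/C)OC)=O.[CH:1]1=[CH:3]C[CH:5]=[CH:8]1>>[CH:1]1[C@H:3]2C[C@H:5]([C@@H:7]([C@H:9]2C(O[C@@H](c2c(c3C(C=CC(c3c(OC)c2)=O)=O)OC)CC=C(C)C)=O)C)[CH:8]=1`. On the left, the substrate carries an ester whose alkene runs from C9, next to the carbonyl carbon, to C7, which bears a methyl group. The ester oxygen is attached to a carbon that also bears a side chain ending in a further alkene. The same carbon holds an aromatic ring with two methoxy groups, and that ring is fused to a quinone ring. The cyclopentadiene has two double bonds, C5-C8 and C1-C3, joined through C8-C1, and a methylene carbon links C5 and C3. In the product, C7-C5 and C9-C3 are new bonds. C7-C9, C5-C8 and C1-C3 each drop to a single bond, and C8-C1 turns into a double bond. The methylene carbon now bridges a bicyclic skeleton.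

The drawing shows a Diels-Alder reaction.

The forecaster saw the structures, the changing bonds, the method and what was asked, and no number. The forecaster reasoned that the ester group would polarise the alkene and make C7 the more electrophilic end. It expected C7-C5 to run ahead of C9-C3 because charge at C9 would be stabilised by the carbonyl. The forecaster thought that the methyl group on C7 would work against this and should keep the gap between the two bonds moderate.

For the barrier, the forecaster judged the alkene only a modest partner with a single activating ester group. It reasoned that the methyl group would raise the acceptor orbital. It argued that the distant quinone and aryl ring would have no direct electronic effect on the alkene. The forecaster pictured the cyclopentadiene resting against the ester and the quinone surface in the gas phase. It expected part of that dispersion stabilisation to be lost at the reacting geometry, so the barrier should be noticeably higher than one counted from separated partners.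

A neural network potential named OrbMol v2 gave energies and structures. The potential was built to copy ωB97M-V with def2-TZVPD. Energies and geometries both include a correction from a small network taught on related steps at the potential's target DFT level. The zero is the partners' complex, in gas-phase electronic energy.

The computation returns an activation barrier of 18.7 kcal/mol for this step. The blind guess of 20.0 kcal/mol for the barrier lies 1.3 kcal/mol over the calculated value. The same step carries a -23.2 kcal/mol reaction energy from start to end of the path. In the optimised structures the new bonds appear as C7-C5 at 1.56 Å at the path's product end and C9-C3 at 1.57 Å at the product end of the path. One conformer and arrangement of the partners was followed, and a lower one may exist.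

Attention now turns to the saddle point. Wiberg bond orders and charges were computed with GFN2-xTB. The two new bonds appear there as C7-C5 with a bond order of 0.40 at the transition state and C9-C3 with a bond order of 0.26. For the double bonds drawn at the reacting carbons, the computed values are C7-C9 with a bond order of 1.44, C5-C8 with a bond order of 1.43 and C1-C3 with a bond order of 1.49. Between the two diene double bonds stands C8-C1 with a bond order of 1.40. On the two partners, the substrate has taken up electron density at the transition state, and the cyclopentadiene has given up electron density at the transition state.

The optimised saddle point places C7-C5 at 2.09 Å in the transition state. The guess of 2.18 Å for C7-C5 is 0.09 Å longer than the calculated value. The other forming bond appears as C9-C3 at 2.31 Å in the transition structure. The forecast of 2.32 Å for C9-C3 is 0.01 Å longer than the calculated value. The carbonyl group on the alkene lies under the diene (endo), and the other approach is not told here.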